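Start with the groups you can read off the drawing, on and next to the reacting atoms: `C[SiH:9](C)[O:6]/[CH:5]=[CH:2]\[C:7](C(F)(F)F)=[O:3]>>C[SiH:9](C)[O:3]/[C:7](C(F)(F)F)=[CH:2]\[CH:5]=[O:6]`. As drawn, from left to right, this step is a 1,5-shift of a silyl group between the two oxygens of a silyl enol ether of a 1,3-dicarbonyl compound. What sits on silicon? Si9 carries two methyl groups and one hydrogen, and its remaining bond runs to O6. What sits next to O6? O6 is joined to C5, a carbon with one hydrogen, and C5 is doubly bonded to C2, which also carries one hydrogen. C2 is joined to C7, the carbonyl carbon of a ketone. C7 bears O3 as its double-bonded oxygen, and its other substituent is a trifluoromethyl group. As drawn, O6 and C7 stand cis across the double bond between C5 and C2. So one end of the chain has silicon on oxygen, and the other end has a carbonyl oxygen, O3, with silicon absent.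

Which bonds change? O3-Si9 forms and O6-Si9 breaks. Along the chain between the two oxygens, four bonds change their order. C7-C2 rises to a double bond. C5-O6 rises to a double bond. O3-C7 drops to a single bond. C2-C5 drops to a single bond.

What is new in the product, `C[SiH:9](C)[O:3]/[C:7](=[CH:2]\[CH:5]=[O:6])C(F)(F)F`? Si9 now sits on O3, and C7 bears that silylated oxygen beside its trifluoromethyl group. C5 is now an aldehyde carbon with O6 as its carbonyl oxygen. O3 and C5 stand cis across the double bond between C7 and C2.

Geometries from B3LYP-D3(BJ)/def2-SVP; on them electronic energies in the gas phase, barriers from the reactant at its lowest located minimum. This step's barrier reads 11.7 kcal/mol at M06-2X/def2-TZVP and 10.1 kcal/mol at ωB97M-V/def2-TZVP, a move by -1.6 kcal/mol. The class's own record, 49 steps computed alike: a median move of -1.4 kcal/mol, eight of ten from -1.9 kcal/mol to -0.8 kcal/mol: this step lies inside that span. For a next step of this class computed alike: add the class's median to the barrier at M06-2X/def2-TZVP and allow for 0.6 kcal/mol: so near the sum came to the barrier at ωB97M-V/def2-TZVP in eight of ten or more of these steps. For this step the sum is 10.3 kcal/mol and the barrier at ωB97M-V/def2-TZVP 10.1 kcal/mol: 0.2 kcal/mol apart, within the allowance.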